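`CCc1cc[c:6]([O:7]/[C:4](C(F)(F)F)=[N:8]/C)cc1`

The bond to make is C6-N8 and the bond to break is C6-O7, in this step as drawn: `CCc1cc[c:6]([O:7]/[C:4](C(F)(F)F)=[N:8]/C)cc1>>CCc1cc[c:6]([N:8](C)[C:4](C(F)(F)F)=[O:7])cc1`. Reading the reactant from the ring outward: C6 is a carbon of the benzene ring, para to the ethyl group. C6 is bonded to O7, O7 is bonded to C4, and C4 carries the trifluoromethyl group. C4 also has a double bond to N8, and N8 carries a methyl group. So the reactant is an imidate with an aryl group on its oxygen. Now the product, from the same end: C6 is bonded to N8, N8 is bonded to C4, and C4 has a double bond to O7. That is a tertiary amide, with the ring and the methyl group both on nitrogen.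

Note for later: go through the neighbours atom by atom. O7 has two bonded neighbours in the reactant, C6 and C4, and one in the product, C4. N8 has two in the reactant, C4 and the methyl carbon, and three in the product, with C6 added. C4 stays bonded to O7 and to N8 on both sides of the arrow, and its double bond changes partner: O7-C4 rises to a double bond and C4-N8 drops to a single bond. The whole event is the ring, attached through C6, passing from one end of the O7, C4, N8 unit to the other. One molecule goes in and one comes out, with the same atoms, so this is an isomerisation. No bond to hydrogen takes part.

No structure was relaxed in a solvent: each number there rests on single points at the gas-phase geometries and is set against the gas phase; energies are electronic, at B3LYP-D3(BJ)/def2-SVP, the barrier counted from the minimum at the reactant end of the path; 0.5 kcal/mol or less counts as about the same. The calculation finds a barrier of 44.2 kcal/mol in the gas phase. In the conductor-like model acetonitrile lowers the barrier by 0.7 kcal/mol and toluene lowers it by 0.3 kcal/mol: the second counts as about the same as in the gas phase. The methyl group stays on N8 on both sides of the arrow. In SMD acetonitrile lowers the barrier by 1.0 kcal/mol and toluene lowers it by 0.8 kcal/mol. For each solvent the two continuum models, the conductor-like one and SMD, give barriers within 0.5 kcal/mol of each other. The ethyl group stays on its ring carbon, para to C6, on both sides of the arrow. The charges are IAO charges. The labelled atoms are the ring carbon C6, the oxygen O7, the carbon C4 that bears the trifluoromethyl group, and the nitrogen N8; at them C6-N8 forms, C6-O7 breaks, O7-C4 rises to a double bond and C4-N8 drops to a single bond. The labelled atoms bear 0.12 e more charge, whatever its sign, at the transition state than at the reactant end of the path. Take 100 steps computed alike whose labelled atoms bear over 0.10 e more charge, signs aside, at the transition state: acetonitrile in the conductor-like model lowers the barrier in 62 of them, leaves it about the same in 21 and raises it in 17; this step is among the 62 with the lower barrier; in SMD acetonitrile lowers this step's barrier.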